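Start with what is on the page, as any bench chemist would: `FC(F)(F)c1cccc(-c2cc[c:9]([N+:6]#[C-:8])cc2)c1>>FC(F)(F)c1cccc(-c2cc[c:9]([C:8]#[N:6])cc2)c1`. C9 is a ring carbon of a biphenyl. It carries the isocyano group through N6, and C8 is the free end of that group. The ring positions beside C9 hold no substituent, and the second aryl ring is attached opposite C9. That second ring carries a trifluoromethyl group meta to the link between the rings. The drawing says that C9-C8 forms and C9-N6 breaks, while N6 and C8 stay joined.

The step drawn here, read from left to right, is a rearrangement of an isocyanide to a nitrile.

What should that cost? The forecaster pictured a triangular transition state with C9 bonded to N6 and C8 at once. The migrating ring should ease that bridged arrangement by donating some of its pi density into it. The forecaster reasoned that the trifluoromethyl group would work slightly against this donation. That effect should be weak, since the group would sit on the other ring, remote from the reacting atoms. The barrier would then land slightly above that of a plain phenyl.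

For the overall energy, the forecaster expected a downhill step. The forecaster argued that the new carbon-carbon bond would be stronger and that the formal charge separation would vanish. Conjugation of the isocyanide with the ring should take back a little of that gain. The trifluoromethyl group should matter little, since it would affect both sides alike.

Now a number is needed, and one saddle point can be quoted in several ways. To fix the terms, the level is ωB97M-V/def2-TZVP//B3LYP-D3(BJ)/def2-SVP in the gas phase and the energies are given in electronic energy, unless something else is named; a barrier is counted from the reactant at its lowest located minimum.

On these terms the calculation arrives at a barrier in electronic energy above the reactant at its lowest located minimum at ωB97M-V/def2-TZVP//B3LYP-D3(BJ)/def2-SVP in the gas phase that comes to 37.2 kcal/mol. The blind forecast of 39.5 kcal/mol for the barrier in electronic energy above the reactant at its lowest located minimum at ωB97M-V/def2-TZVP//B3LYP-D3(BJ)/def2-SVP in the gas phase was 2.3 kcal/mol too high. Across the whole step, the computed result is a reaction energy in electronic energy between the separate, relaxed molecules of the two sides at ωB97M-V/def2-TZVP//B3LYP-D3(BJ)/def2-SVP in the gas phase that comes to -19.7 kcal/mol. As for the balance of the two sides, the blind forecast of -23.0 kcal/mol for the reaction energy in electronic energy between the separate, relaxed molecules of the two sides at ωB97M-V/def2-TZVP//B3LYP-D3(BJ)/def2-SVP in the gas phase was 3.3 kcal/mol too low.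

Next come the other barriers for this same saddle point, one kind of energy at a time. Zero-point energy is the vibrational energy a molecule keeps even at absolute zero. With that term included, the calculation has a barrier in electronic energy with zero-point energy above the reactant at its lowest located minimum at ωB97M-V/def2-TZVP//B3LYP-D3(BJ)/def2-SVP in the gas phase that comes to 35.5 kcal/mol. Enthalpy comes next, with a barrier in enthalpy above the reactant at its lowest located minimum at ωB97M-V/def2-TZVP//B3LYP-D3(BJ)/def2-SVP in the gas phase that comes to 35.4 kcal/mol. Moving on to free energy, the computed value is a barrier in free energy (harmonic, 1 atm) above the reactant at its lowest located minimum at ωB97M-V/def2-TZVP//B3LYP-D3(BJ)/def2-SVP in the gas phase that comes to 35.6 kcal/mol. Handling the low modes after Grimme brings a barrier in free energy (low modes after Grimme, 1 atm) above the reactant at its lowest located minimum at ωB97M-V/def2-TZVP//B3LYP-D3(BJ)/def2-SVP in the gas phase that comes to 35.6 kcal/mol. Changing the standard state gives a barrier in free energy (harmonic, 1 M) above the reactant at its lowest located minimum at ωB97M-V/def2-TZVP//B3LYP-D3(BJ)/def2-SVP in the gas phase that comes to 35.6 kcal/mol. The final entry in the series is a barrier in free energy (low modes after Grimme, 1 M) above the reactant at its lowest located minimum at ωB97M-V/def2-TZVP//B3LYP-D3(BJ)/def2-SVP in the gas phase that comes to 35.6 kcal/mol.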